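I start with what is drawn. One partner is `C=[CH:9][CH:1]=O`. Its C1 is the aldehyde carbon and carries the oxygen. Its C9 sits next to C1 and is double-bonded to a terminal methylene carbon. The other partner is `C/[CH:5]=[CH:4]\N`. Its C4 carries the amino group. Its C5 carries a methyl group. C4 and C5 are joined by a double bond.

The product is `C=[CH:9][C@@H:4](N)[C@@H:5](C)[CH:1]=O`. I read off the changes one by one. C5-C1 forms. C4-C9 forms. C1-C9 breaks. C4-C5 drops to a single bond. The vinyl group ends up on C4, the aldehyde group on C5. The reacting atoms C1, C9, C4 and C5 make a ring of four atoms at the transition state.

What would one expect from this alone? The forecaster reasoned that C5 is the nucleophilic end of its partner and that C1 is the most electrophilic site of the other. It expected C5 to reach for C1 at the outset, with charge separating toward nitrogen and oxygen. The forecaster thought that C9 would swing over to C4 only once C1 was saturated and C1-C9 weakened. The path should then pass one transition state but run in two stages. The forecaster judged that the transition state would be central, since one new bond should be largely made there and the other only partly. The forecaster argued that cutting a plain carbon-carbon single bond in a four-centre fashion would be costly, so the barrier should be large.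

Now I walk the path. Two conventions before any number. For energies: unless something else is named, an energy here is an electronic energy at B3LYP-D3(BJ)/def2-SVP in the gas phase, and a barrier is counted from the complex of the two partners. For bonds: by bond order is meant the Wiberg bond order in the IAO basis.

I stop in the middle of the stretch and look at the three bonds of the four-membered ring. There, 50% into the stretch of the path in which the bonds change, the electronic energy at B3LYP-D3(BJ)/def2-SVP in the gas phase stands at 48.6 kcal/mol above the complex of the two partners; C4-C9 is 2.24 Å long (bond order 0.17), C5-C1 is 1.63 Å long (0.77), C1-C9 is 1.68 Å long (0.79).

Where is the top? The transition state lies at 60% of the stretch of the path in which the bonds change. On its position: the blind forecast that the transition state would be central holds: judged by how far the bond changes have come, the transition state is central.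

How high is it? The climb comes out as a barrier of 51.7 kcal/mol in electronic energy above the complex of the two partners at B3LYP-D3(BJ)/def2-SVP in the gas phase. On the same geometries the second method gives a barrier of 51.1 kcal/mol in electronic energy above the complex of the two partners at ωB97M-V/def2-TZVP//B3LYP-D3(BJ)/def2-SVP in the gas phase. The blind forecast of 38.0 kcal/mol for the barrier in electronic energy above the complex of the two partners at B3LYP-D3(BJ)/def2-SVP in the gas phase was 13.7 kcal/mol too low.

Next, the sequence of the two new bonds. I check each one's own mark on the path. C5-C1 reaches half of its change at 34% of the stretch of the path in which the bonds change. C4-C9 reaches half of its change at 69% of that stretch. The bond that is given up has its mark too: C1-C9 reaches half of its change at 63% of that stretch. The blind forecast that C5-C1 would change before C4-C9 along the path holds: along the path C4-C9 lags behind C5-C1.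

What about the shape of the path as a whole? As to that, the forecast that the path would run in two stages does not hold: the path has a single stage.

I finish at the product end and look at the same three bonds once again. Here, 99% into the stretch of the path in which the bonds change, the electronic energy at B3LYP-D3(BJ)/def2-SVP in the gas phase stands at 12.2 kcal/mol above the complex of the two partners; C4-C9 is 1.65 Å long (bond order 0.92), C5-C1 is 1.52 Å long (0.95), C1-C9 is 2.30 Å long (0.06).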